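Study notes on `CCC[C@@H:1]([C:5]#[C:8]C)[O:4][S:7]C>>CCC[CH:1]=[C:5]=[C:8](C)[S@@:7](C)=[O:4]`. The forecaster pictured a closed loop of the five atoms C1, O4, S7, C8 and C5, with electrons moving around it in one motion. The step drawn here, read from left to right, is a [2,3]-sigmatropic rearrangement of a propargylic sulfenate to an allenyl sulfoxide.

Reading the drawing for myself: C1 carries the propyl group and a hydrogen, and it is bonded to O4 and to the alkyne carbon C5. O4 is bonded to S7, which carries a methyl group. C8 is the other end of the alkyne and carries the second methyl group. On the product side, S7 is bonded to C8, to its methyl group and to O4, and the three carbons C1, C5 and C8 form a chain of two cumulated double bonds. So C8-S7 forms and C1-O4 breaks. C5-C1 rises to a double bond, O4-S7 rises to a double bond, and the triple bond C8-C5 becomes a double bond.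

The forecaster reasoned that a large, polarizable sulfur would reach C8 from a distance. It argued that the weak sulfur-oxygen bond would shorten readily into the strong sulfoxide linkage. The propyl group on C1 should give mild donation that loosens C1-O4. The forecaster reasoned that the barrier would come from the entropy cost of the folded cyclic arrangement on top of a small electronic demand. The forecaster judged the conversion of sulfenate into sulfoxide to be strongly downhill. From that it inferred that the saddle point would be early, with C1-O4 only partly stretched and C8-S7 still long and loose.

On to the calculation. The path has a single stage.

The carbon-oxygen bond is my first stop. The optimised structures have C1-O4 at 1.44 Å at the reactant end of the path and C1-O4 at 1.98 Å at the transition state. The forecast of 1.95 Å for C1-O4 is 0.03 Å shorter than the calculated value and counts as a hit.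

Now the new carbon-sulfur bond, where the calculation has C8-S7 at 1.86 Å at the product end of the path and C8-S7 at 2.35 Å at the transition state. The forecast of 2.45 Å for C8-S7 is 0.10 Å longer than the calculated value and counts as a hit.

Next, how the electrons are shared out across the loop. By bond order is meant the Wiberg bond order in the IAO basis, by charge the IAO charge, at B3LYP-D3(BJ)/def2-SVP. The structure at the top of the path shows a C1-O4 bond order of 0.40 at the transition state and a C8-S7 bond order of 0.36. Elsewhere in the same structure, the calculation has a C5-C1 bond order of 1.42, an O4-S7 bond order of 1.14 and a C8-C5 bond order of 2.32.

Charges only make sense to me side by side with the starting point, so I note them in pairs. The charge on sulfur goes from 0.33 e on S7 at the reactant end of the path to 0.67 e on S7 at the transition state. For oxygen the same two points give -0.51 e on O4 at the reactant end of the path and -0.69 e on O4 at the transition state.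

How far along is the transition state? C1-O4 has covered 58% of the way to its product bond order, and C8-S7 has covered 46% of the way to its product bond order. The two forming and breaking bonds have made 52% of their change in bond order on average. The blind forecast that the transition state would be early does not hold: the transition state is central.

That leaves the energies. Energies are given in free energy (low modes after Grimme, 1 M) at ωB97M-V/def2-TZVP//B3LYP-D3(BJ)/def2-SVP in the gas phase and a barrier is counted from the reactant at its lowest located minimum, unless something else is named. Between the two ends of the step stands a reaction energy that comes to 0.6 kcal/mol in free energy (low modes after Grimme, 1 M) between the reactant and the product, each at its lowest located minimum at ωB97M-V/def2-TZVP//B3LYP-D3(BJ)/def2-SVP in the gas phase. At this level, the forecaster's guess that the step would be strongly downhill does not hold.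

What does a surrounding medium do to the climb? The barrier, counted from the reactant at its lowest located minimum, moves by 0.2 kcal/mol on the way from the gas phase into the SMD (solvation model based on density) continuum model of acetonitrile, at B3LYP-D3(BJ)/def2-SVP, in electronic energy: the two values count as about the same. The barrier, counted from the reactant at its lowest located minimum, moves by 0.2 kcal/mol on the way from the gas phase into the SMD (solvation model based on density) continuum model of toluene, at B3LYP-D3(BJ)/def2-SVP, in electronic energy: the two values count as about the same.

The height of the step itself is the last question in these notes. In the calculation, level after level on the same structures (the saddle point and the minima on both sides, from B3LYP-D3(BJ)/def2-SVP), the barrier in free energy (low modes after Grimme, 1 M) above the reactant at its lowest located minimum in the gas phase reads 21.5 kcal/mol at B3LYP-D3(BJ)/def2-SVP, 19.8 kcal/mol at B3LYP-D3(BJ)/6-31G(d), 26.2 kcal/mol at ωB97X-D/6-311+G(d,p), 28.6 kcal/mol at ωB97X-D/def2-SVP and 23.7 kcal/mol at ωB97M-V/def2-TZVP. The blind forecast of 22.0 kcal/mol for the barrier in free energy (low modes after Grimme, 1 M) above the reactant at its lowest located minimum at ωB97M-V/def2-TZVP//B3LYP-D3(BJ)/def2-SVP in the gas phase lies 1.7 kcal/mol under the calculated value and counts as a hit.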